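Here is your molecule: `N#C/C(=C\c1ccccc1)C(=O)[N:1]1[CH2:3][CH2:6][CH:5]([CH:2](c2ccccc2)c2ccccc2)[CH2:4][CH2:7]1`. Start at the nitrile end. The nitrile carbon hangs on an alkene carbon, and the partner of that alkene carbon carries a phenyl ring. Walk the other way from the alkene carbon and you meet a carbonyl group, whose carbon is bonded to N1. That makes an amide, and N1 is where the ring begins. Go round it: C3, C6, C5, C4, C7, and back to N1. Every ring member apart from N1 is a carbon, and every carbon in the ring is a methylene group apart from C5, which holds a single hydrogen and the substituent C2. C2 in turn carries a pair of phenyl rings, and together they form a diphenylmethyl group.

No bond forms or breaks: this is a piperidine ring leaving its chair. The whole chain C3-C6-C5-C4-C7-N1 folds, with the amide arm riding on N1 at one end of the ring and the diphenylmethyl arm riding on C5 at the opposite end. The energies and geometries rest on OrbMol v2, a neural network potential.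

The drawing leaves you some questions. Where does the arm on C5 point at the outset? C2 on C5 is equatorial in the starting chair. What shape does the ring reach? The two minima are a chair and a twist-boat. How deep does the pucker go along the way? The ring's puckering amplitude moves from 0.57 Å through 0.62 Å in the transition state to 0.76 Å. And does N1 keep its bonds in one plane while the ring folds around it? The sum of the three bond angles at N1 moves from about 360° through 360° in the transition structure to about 360°.

Now a word on where the numbers come from. The potential was trained to match ωB97M-V/def2-TZVPD. What does the fold cost you? The measure is gas-phase electronic energy, from the starting form, where nothing else is named. The ring crosses a barrier of 7.6 kcal/mol in electronic energy, and it crosses a barrier of 7.8 kcal/mol in free energy at 298 K, Grimme's treatment of low modes. The barrier rests on a single initial conformer. Where does the ring land? The step ends 5.5 kcal/mol above its start in electronic energy. In free energy at 298 K the end lies at 5.3 kcal/mol against the start. How firmly is it held there? The twist-boat sits behind a return barrier of 2.1 kcal/mol in electronic energy. That completes your walk, from this chair to this twist-boat. Other ways out of this chair, and the other chair, were not computed.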